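Student: Can you walk me through this reaction, from the drawn structures to the barrier: `COC(=O)C[N+:8](=[CH2:4])[O-:7].Fc1cc(F)cc([C:6]#[N:3])c1>>COC(=O)C[N:8]1[CH2:4][N:3]=[C:6](c2cc(F)cc(F)c2)[O:7]1`?

Tutor: Gladly, and we start with the bonds. Two bonds have to be made: C4-N3 forms and O7-C6 forms. Nothing has to break outright, but C4-N8 drops to a single bond, and N3-C6, drawn as a triple bond in the cyano group, is drawn as a double bond in the ring on the right. Now look at where these atoms sit. C4 is the methylene carbon, joined by a double bond to N8. N8 carries a formal plus charge, and it also holds the oxygen O7, with its formal minus charge, and the side chain that ends in the methyl ester. In the other molecule, C6 is the carbon of the cyano group and N3 is its nitrogen, and C6 is attached to a benzene ring with two fluorine atoms. Follow the new connections round: N8 is bound to C4, C4 to N3, N3 to C6, C6 to O7, and O7 back to N8, so a five-membered ring closes. The ester side chain stays on N8 and the fluorinated ring stays on C6.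

As drawn, from left to right, this step is a 1,3-dipolar cycloaddition of a nitrone to a cyano group.

That leaves several things to find out along the path, and I will take them one at a time as we reach them. Two conventions come next. Unless something else is named, an energy here is an electronic energy at B3LYP-D3(BJ)/def2-SVP in the gas phase and a barrier is counted from the complex of the two partners. The bond orders are of Wiberg's kind, in the IAO basis and the charges are IAO charges.

Start with the pairs C4 and N3, O7 and C6, the atoms that the new bonds join. 1% into the stretch of the path in which the bonds change, the electronic energy at B3LYP-D3(BJ)/def2-SVP in the gas phase stands at 5.6 kcal/mol above the complex of the two partners; C4-N3 is 2.65 Å long (bond order 0.05), O7-C6 is 2.46 Å long (0.07).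

Where does the transition state lie? The transition state comes at 54% of the stretch of the path in which the bonds change. And how high does it stand? The climb comes out as a 15.7 kcal/mol barrier at B3LYP-D3(BJ)/def2-SVP in the gas phase, in electronic energy, above the complex of the two partners. Beside that stands a 17.0 kcal/mol barrier at ωB97M-V/def2-TZVP//B3LYP-D3(BJ)/def2-SVP in the gas phase, in electronic energy, above the complex of the two partners.

Return now to C4, N3, O7 and C6 at that saddle point. 54% into the stretch of the path in which the bonds change, the electronic energy at B3LYP-D3(BJ)/def2-SVP in the gas phase stands at 15.7 kcal/mol above the complex of the two partners; C4-N3 is 2.06 Å long (bond order 0.39), O7-C6 is 1.93 Å long (0.40). At 54% of that stretch the path is not yet at its end: the energy there lies 37.8 kcal/mol above the minimum at the product end of the path. The whole step has a reaction energy of -22.1 kcal/mol at B3LYP-D3(BJ)/def2-SVP in the gas phase, in electronic energy, between the minima at the two ends of the path.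

Do C4-N3 and O7-C6 change together, or one after the other? Along the path C4-N3 and O7-C6 change together. The path runs in one stage. At what point of the stretch is each of them half changed? C4-N3 is half changed at 62% of the stretch of the path in which the bonds change, and O7-C6 is half changed at 63% of that stretch. Is one of the two further along at the transition state? O7-C6 and C4-N3 are about equally far along at the transition state. And how far have they come there? The two forming bonds have made 38% of their change in bond order at the transition state, on average: by that measure (under 40% early, over 60% late) it is early; where it lies on the way, in per cent of the stretch, is another measure.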